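On seeing `[H]/N=[C:2](/C)[O:6][CH:5]=O`, the forecaster thought of a fragmentation that would hand the formyl hydrogen H5 to C2 and release carbon dioxide. The drawn structures fix the bookkeeping. C2 carries the imine nitrogen, a methyl group and the ester oxygen O6. O6 is joined to C5, and C5 bears H5. On the way to `[H]/N=[CH:2]/C` and `O=[C:5]=[O:6]`, C2-H5 forms, C5-H5 breaks and C2-O6 breaks. The four atoms C2, O6, C5 and H5 close a ring of four atoms at the transition state.

The forecaster reasoned that a hydrogen transfer through such a ring would be costly. It argued that H5 would have to bridge two carbons kept close to one another by O6, and that the overlap for a hydrogen moving sideways across a carbon-oxygen bond would be poor. The forecaster judged the stability of carbon dioxide to be a strong driving force, but it thought that the geometry would demand the bond reorganisation before that stabilisation could be felt. The imine nitrogen was expected to help a hydride-like H5 approach C2, and the conjugation lost by O6 was expected to cost something in return. On the geometry, the forecaster pictured H5 roughly midway between the two carbons, with C2-H5 expected to be clearly stretched beyond a normal bond. It thought that C2-O6 would be stretched but not yet broken. With making and breaking expected to be about equally advanced, the forecaster concluded that the saddle point would lie in the middle of the path.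

The geometry comes before the energy. In the reactant minimum the optimised structure has C2-O6 measuring 1.40 Å at the reactant end of the path and C5-H5 measuring 1.11 Å. At the saddle point the hydrogen is found with C2-H5 measuring 1.61 Å at the transition state. The forecast of 1.45 Å for C2-H5 is 0.16 Å shorter than the calculated value. The bond that H5 is leaving is the natural companion to this distance, and C5-H5 at the transition state, 1.26 Å, is shorter than C2-H5, 1.61 Å. H5 thus lies nearer to C5 than in the forecaster's picture, which had it roughly midway. The link from C2 to the departing oxygen appears as C2-O6 measuring 2.09 Å at the transition state. For this separation, the forecast of 1.95 Å for C2-O6 is 0.14 Å shorter than the calculated value and counts as a hit.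

Turning to the cost of reaching this geometry, energies are given in electronic energy at M06-2X/def2-TZVP//B3LYP-D3(BJ)/def2-SVP in the gas phase, unless something else is named, and a barrier is counted from the minimum at the reactant end of the path. Three functionals were applied to the same geometries, and the barrier in electronic energy above the minimum at the reactant end of the path in the gas phase, always with the saddle point and the minima on both sides as optimised at B3LYP-D3(BJ)/def2-SVP, comes to 54.4 kcal/mol at B3LYP-D3(BJ)/def2-SVP, 59.7 kcal/mol at ωB97M-V/def2-TZVP and 62.1 kcal/mol at M06-2X/def2-TZVP. On the height of the saddle point, the blind forecast of 58.0 kcal/mol for the barrier in electronic energy above the minimum at the reactant end of the path at M06-2X/def2-TZVP//B3LYP-D3(BJ)/def2-SVP in the gas phase lies 4.1 kcal/mol under the calculated value. Beyond the saddle point the calculation yields a reaction energy in electronic energy between the minima at the two ends of the path at M06-2X/def2-TZVP//B3LYP-D3(BJ)/def2-SVP in the gas phase that comes to -16.3 kcal/mol.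

What remains is how the changes are distributed over the three bonds; here by bond order is meant the Wiberg bond order in the IAO basis, by charge the IAO charge, at B3LYP-D3(BJ)/def2-SVP. Of the bond from C2 to oxygen the analysis says that C2-O6 has covered 77% of the way to its product bond order at the transition state. For the two bonds to hydrogen, C5-H5 has covered 34% of the way to its product bond order, and C2-H5 has covered 26% of the way to its product bond order. Breaking, chiefly of C2-O6, thus runs ahead of making, whereas the forecaster expected the two to be about equally advanced. Over the whole set, on average the three forming and breaking bonds stand at 45% of their change in bond order. Along the path the bonds change in one stage. As to where the saddle point lies, the blind forecast that the transition state would be central holds: the saddle point is central.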